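`[CH:1]#[N+:5][O-:9].C[C:2](C)=[S:6]>>C[C:2]1(C)[O:9][N:5]=[CH:1][S:6]1`

`Br[C:1]#[N+:5][O-:9].C[C:2](C)=[S:6]>>C[C:2]1(C)[O:9][N:5]=[C:1](Br)[S:6]1`

The pair shown is made of two reactions of a single class: from left to right as drawn, a 1,3-dipolar cycloaddition of a nitrile oxide to a thiocarbonyl group each time.

Both reactions start from the same thiocarbonyl partner, with S6 double-bonded to C2 and two methyl groups on C2, and both take a nitrile oxide with the chain C1, N5, O9, where N5 carries a positive formal charge and O9 a negative one. On the right-hand side of each stands one neutral five-membered ring of C1, S6, C2, O9 and N5. The right-hand side has two new bonds, C1-S6 and O9-C2. S6-C2 drops to a single bond. C1-N5, drawn triple on the left-hand side, is drawn double on the right-hand side. The one changed group is the substituent on C1: the hydrogen member has a hydrogen atom there, the bromo member a bromine atom. On both sides of each reaction that group sits directly on C1, an atom whose bonds change.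

A difference of 1.0 kcal/mol or less is too close to call; above that, the lower reaction energy is the more negative or less positive one; the four numbers rest on the structures optimised in the gas phase; the four reaction energies are electronic energies, computed at B3LYP-D3(BJ)/def2-SVP; right-hand side less left-hand side, taken between the separate, relaxed molecules of the two sides: that is either member's reaction energy. The hydrogen member has a reaction energy of -40.7 kcal/mol in the gas phase, the bromo member one of -46.4 kcal/mol; the two differ by 5.7 kcal/mol, with the bromo member the lower. In a conductor-like polarizable continuum model of toluene the reaction energy of the hydrogen member is -39.6 kcal/mol and that of the bromo member -45.4 kcal/mol; the bromo member's reaction energy is the lower of the two, by 5.8 kcal/mol. The difference, the bromo member's reaction energy less the hydrogen member's, is itself a reaction energy: that of a formal exchange, the bromo member's reaction run forwards and the hydrogen member's run backwards. Between the gas phase and the conductor-like model of toluene the shifts in reaction energy are +1.1 kcal/mol for the hydrogen member, +1.0 kcal/mol for the bromo member; with its sign, the difference is -5.7 kcal/mol before and -5.8 kcal/mol after the change, 0.1 kcal/mol apart. Within the class (83 counted pairs from 59 reactions), the median shift of a reaction energy is 1.0 kcal/mol in size, the median change of a difference 0.1 kcal/mol; eight in ten differences change by 0.5 kcal/mol or less; a lower member is named in the gas phase in 55 pairs; in the conductor-like model of toluene that member stays lower in 53, gives way in none, and the call is too close in 2; this pair was itself counted. On a further pair from this class, the difference in the gas phase is kept as the estimate in the conductor-like model of toluene, with 0.5 kcal/mol either way covering eight cases out of ten; the lower member stays the lower in 53 of 55 pairs that can be ranked; for a single reaction energy the median shift is 1.0 kcal/mol, two times the difference's 0.1 kcal/mol or more; the counts compare one setting with the other and give no verdict on the continuum model. This pair: a change of 0.1 kcal/mol in the difference, within the 0.5 kcal/mol that covers eight pairs in ten; in the gas phase as in the conductor-like model of toluene, the lower reaction energy belongs to the bromo member.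

How often such an estimate holds was counted on some computed cases of the class; for further cases it may hold less often.

With the geometries unchanged, a better level, ωB97M-V/def2-TZVP, gives gas-phase reaction energies of -47.3 kcal/mol for the hydrogen member and -54.4 kcal/mol for the bromo member.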